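Of the two new bonds in this ring closure, which one moves first? The step as drawn is `O=C(C(F)(F)F)[C:2]#[N+:7][S-:1].C/[CH:4]=[N:3]/c1ccc(Cl)cc1>>C[C@H:4]1[S:1][N:7]=[C:2](C(=O)C(F)(F)F)[N:3]1c1ccc(Cl)cc1`. The step drawn here, read from left to right, is a 1,3-dipolar cycloaddition of a nitrile sulfide to an imine. Partner A is `O=C([C:2]#[N+:7][S-:1])C(F)(F)F`, which bears S1, C2 and N7, and partner B is `C/[CH:4]=[N:3]/c1ccc(Cl)cc1`, which bears N3 and C4.

Partner A is a chain: S1 is bonded to N7 and N7 to C2, with a formal negative charge on S1 and a formal positive charge on N7. C2 also carries a carbonyl group, and that carbonyl carbon bears a trifluoromethyl group. Partner B has a double bond between N3 and C4; C4 carries a methyl group and a hydrogen, and N3 carries a chlorophenyl ring. The product ring has five atoms. Two bonds form, C2-N3 and S1-C4. In the same step N3-C4 drops to a single bond and C2-N7 drops to a double bond. Do the two new bonds grow at one pace, or does one run ahead of the other? Which partner hands over electrons, and what does each pay to bend into shape?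

The charges are IAO charges and the bond orders are of Wiberg's kind, in the IAO basis, at B3LYP-D3(BJ)/def2-SVP. At the saddle point, how long are the new bonds? The optimised structure has C2-N3 at 2.00 Å and S1-C4 at 3.06 Å at the transition state. The closed ring has C2-N3 measuring 1.40 Å at the product end of the path and S1-C4 measuring 1.88 Å. How far has each bond come? C2-N3 has covered 32% of the way to its product bond order at the transition state, and S1-C4 has covered 13% of the way to its product bond order. Along the path S1-C4 lags behind C2-N3. The transition state has a single imaginary frequency of 281i cm-1, and of the stretching of the two forming bonds in the imaginary mode, C2-N3 makes up 90%. Where on the path does this structure lie? The path runs in one stage, and the saddle point is early.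

Now the electrons. Partner B has given up 0.18 e of charge at the transition state, and partner A has taken up 0.18 e of charge at the transition state. Atom by atom, N3 shows a charge of -0.27 e on N3 at the reactant end of the path and a charge of -0.20 e on N3 at the transition state. Among the frontier orbitals, the gap from the HOMO of partner A to the LUMO of partner B at B3LYP-D3(BJ)/def2-SVP, 6.0 eV, is larger than the gap from the HOMO of partner B to the LUMO of partner A at B3LYP-D3(BJ)/def2-SVP, 2.6 eV.

Now the energies. What follows is electronic energy at ωB97M-V/def2-TZVP on geometries from B3LYP-D3(BJ)/def2-SVP in the gas phase, with each barrier counted from the separated molecules, wherever nothing else is named. What does the bending cost? The electronic distortion energy of partner A at B3LYP-D3(BJ)/def2-SVP in the gas phase, 14.4 kcal/mol, is larger than that of partner B, 2.2 kcal/mol. Once bent, the partners meet with an electronic interaction energy of -21.0 kcal/mol between the two distorted partners at the transition state at B3LYP-D3(BJ)/def2-SVP in the gas phase. How high is the climb? The calculation gives a barrier of 0.1 kcal/mol in electronic energy above the separated molecules at ωB97M-V/def2-TZVP//B3LYP-D3(BJ)/def2-SVP in the gas phase. The same saddle point stands at a barrier of 10.4 kcal/mol in electronic energy above the complex of the two partners at ωB97M-V/def2-TZVP//B3LYP-D3(BJ)/def2-SVP in the gas phase. Where does the step end? It ends with a -50.3 kcal/mol reaction energy in electronic energy between the separate, relaxed molecules of the two sides at ωB97M-V/def2-TZVP//B3LYP-D3(BJ)/def2-SVP in the gas phase.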